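Start with what is drawn. The allyl partner `[CH2:8]=[CH:2][CH2:6][B:5]1OCCO1` has boron B5 held in a five-membered ring, with a ring oxygen on each side of it. On B5 sits the methylene carbon C6, then comes C2, and C2 carries a double bond to the bare methylene end C8. Neither C2 nor C8 bears a substituent. The aldehyde `CCC[CH:4]=[O:7]` has a propyl chain and a hydrogen on the carbonyl carbon C4, and O7 is double-bonded to C4.

The whole change is `C1CO[B:5]([CH2:6][CH:2]=[CH2:8])O1.CCC[CH:4]=[O:7]>>CCC[C@@H:4]([CH2:8][CH:2]=[CH2:6])[O:7][B:5]1OCCO1`. Two bonds form, C8-C4 and B5-O7, and one breaks, C6-B5. C2-C6 rises to a double bond. C8-C2 drops to a single bond, and O7-C4 drops to a single bond. The product `[CH2:6]=[CH:2][CH2:8][C@H:4](CCC)[O:7][B:5]1OCCO1` keeps the five-membered ring, boron now carries three oxygens, and C4 is bonded to the propyl chain, O7 and C8.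

Both paths start from these same two molecules, make and break the very same bonds and end at the same product. They go by different names. At the transition state B5, O7, C4, C8, C2 and C6 form a ring of six atoms, a chair on one path and a boat on the other.

The forecaster reasoned that the propyl chain on C4 would sit pseudo-equatorial in the chair. It reasoned that the boat would force that chain toward the ring on boron. The forecaster expected that C6-B5 and C8-C4 would be eclipsed across the ring in the boat. That eclipsing should cost energy on the boat path. The forecaster expected that the chair path would have the lower barrier, and it guessed a figure for the gap.

The level is ωB97M-V/def2-TZVP//B3LYP-D3(BJ)/def2-SVP in the gas phase and the energies are given in electronic energy, unless something else is named; a barrier is counted from the separated molecules. Now the two barriers: the blind forecast that the chair path would have the lower barrier holds: the barrier in electronic energy above the separated molecules at ωB97M-V/def2-TZVP//B3LYP-D3(BJ)/def2-SVP in the gas phase on the chair path, 6.3 kcal/mol, is lower than that on the boat path, 13.5 kcal/mol. The blind forecast of 4.0 kcal/mol for the gap by which the chair path would lie below the other, both barriers taken in electronic energy above the separated molecules at ωB97M-V/def2-TZVP//B3LYP-D3(BJ)/def2-SVP in the gas phase, came out 3.2 kcal/mol too small.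

Now to the transition states, with three bonds to watch on each path: C8-C4, B5-O7 and C6-B5. By bond order is meant the Wiberg bond order in the IAO basis, at B3LYP-D3(BJ)/def2-SVP. Start with the chair. B5-O7 stands at 58% of its change in bond order at the chair transition state, and C6-B5 stands at 26% of its change in bond order. On the boat, B5-O7 stands at 63% of its change in bond order at the boat transition state, and C6-B5 stands at 31% of its change in bond order.

Set side by side, the chair path is favoured over the boat path, of the paths computed, and the barrier in electronic energy above the separated molecules at ωB97M-V/def2-TZVP//B3LYP-D3(BJ)/def2-SVP in the gas phase of the chair path lies 7.2 kcal/mol below that of the boat path.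

What sets the two saddle points apart in their bonds? The two paths are about the same in the mean share of their change in bond order that the three forming and breaking bonds have made, the share of its change in bond order that C8-C4 has made and the synchronicity, all at the transition state. The sequence inside each ring can be read path by path. At the chair transition state, B5-O7 is further along than C8-C4, and at the chair transition state, C6-B5 is less advanced than B5-O7. Turning to the boat, B5-O7 is further along than C8-C4 at the boat transition state, and at the boat transition state, B5-O7 is further along than C6-B5.

What of the product side? The reaction energy in electronic energy between the separate, relaxed molecules of the two sides at ωB97M-V/def2-TZVP//B3LYP-D3(BJ)/def2-SVP in the gas phase on the boat path, -41.7 kcal/mol, and that on the chair path, -41.7 kcal/mol, are about the same. A second pair of barriers stands beside these: the barrier in electronic energy above the separated molecules at B3LYP-D3(BJ)/def2-SVP in the gas phase on the boat path, 6.8 kcal/mol, is higher than that on the chair path, 0.3 kcal/mol.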